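`CC(C)(C)C(=O)[C@@H]1C[C@@H:6]2[CH:5]=[CH:1][C@H:2]1[N:7]=[N:4]2`

Two bonds have to break, C6-N4 and N7-C2, and none forms, in the step drawn as `CC(C)(C)C(=O)[C@@H]1C[C@@H:6]2[CH:5]=[CH:1][C@H:2]1[N:7]=[N:4]2>>CC(C)(C)C(=O)[C@@H]1C[CH:6]=[CH:5][CH:1]=[CH:2]1.[N:4]#[N:7]`. The drawing asks for more than those two breaks: C6-C5 rises to a double bond, C2-C1 rises to a double bond, N4-N7 rises to a triple bond, and C1-C5 drops to a single bond. N4 and N7 leave as a molecule of dinitrogen, and the tert-butyl ketone group stays on the carbon next to C2. As drawn, from left to right, this step is a retro-Diels-Alder loss of dinitrogen from the bicyclic adduct of an azine and an alkene.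

What has to be known before a barrier for this step means anything? Which kind of energy is being quoted, and from which starting point is it counted? How far does the number move from one kind of energy to the next?

For the count that opens here, barriers are counted from the reactant at its lowest located minimum; unless something else is named they are given in electronic energy, in the gas phase, at ωB97M-V/def2-TZVP//B3LYP-D3(BJ)/def2-SVP. The saddle point carries a barrier in electronic energy above the reactant at its lowest located minimum at ωB97M-V/def2-TZVP//B3LYP-D3(BJ)/def2-SVP in the gas phase that comes to 10.1 kcal/mol.

What do the vibrations of the molecule do to that number? Zero-point energy is the next thing to ask about, and the calculation has a barrier in electronic energy with zero-point energy above the reactant at its lowest located minimum at ωB97M-V/def2-TZVP//B3LYP-D3(BJ)/def2-SVP in the gas phase that comes to 8.3 kcal/mol. Enthalpy comes after it, with a barrier in enthalpy above the reactant at its lowest located minimum at ωB97M-V/def2-TZVP//B3LYP-D3(BJ)/def2-SVP in the gas phase that comes to 8.5 kcal/mol. The question then turns to free energy. On this point, going from electronic energy to free energy (harmonic, 1 atm) at B3LYP-D3(BJ)/def2-SVP in the gas phase lowers the barrier, counted from the reactant at its lowest located minimum, by 2.0 kcal/mol. The computed value on the original scale is a barrier in free energy (harmonic, 1 atm) above the reactant at its lowest located minimum at ωB97M-V/def2-TZVP//B3LYP-D3(BJ)/def2-SVP in the gas phase that comes to 8.1 kcal/mol.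

A sceptic asks next how the soft vibrations are handled. The treatment of low modes after Grimme gives each vibration an entropy between that of a harmonic oscillator and that of a free rotor, closer to the rotor the softer the vibration, and it leaves zero-point energy and enthalpy harmonic. With that treatment the saddle point has a barrier in free energy (low modes after Grimme, 1 atm) above the reactant at its lowest located minimum at ωB97M-V/def2-TZVP//B3LYP-D3(BJ)/def2-SVP in the gas phase that comes to 8.1 kcal/mol.

What remains to be known about the standard state? The harmonic treatment gives a barrier in free energy (harmonic, 1 M) above the reactant at its lowest located minimum at ωB97M-V/def2-TZVP//B3LYP-D3(BJ)/def2-SVP in the gas phase that comes to 8.1 kcal/mol. With both choices made, the low modes and the standard state, the calculation arrives at a barrier in free energy (low modes after Grimme, 1 M) above the reactant at its lowest located minimum at ωB97M-V/def2-TZVP//B3LYP-D3(BJ)/def2-SVP in the gas phase that comes to 8.1 kcal/mol.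

A single molecule enters the step, and the count still needs a zero. Is the lowest minimum of the reactant also the point where the path itself begins? The path end is a starting point of its own, and the calculation finds a barrier in electronic energy above the minimum at the reactant end of the path at ωB97M-V/def2-TZVP//B3LYP-D3(BJ)/def2-SVP in the gas phase that comes to 10.1 kcal/mol.

Where does the step lead? The step has a reaction energy in electronic energy between the minima at the two ends of the path at ωB97M-V/def2-TZVP//B3LYP-D3(BJ)/def2-SVP in the gas phase that comes to -37.4 kcal/mol. The path shows a reaction energy in electronic energy between the minima at the two ends of the path at B3LYP-D3(BJ)/def2-SVP in the gas phase that comes to -35.3 kcal/mol.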